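Read from the structures, `COc1cccc(-c2ccc(-[c:5]3[n:7][s:4][c:9](=O)[o:2]3)o2)c1>>COc1cccc(-c2ccc([C:5]#[N+:7][S-:4])o2)c1.O=[C:9]=[O:2]` has its reacting atoms in one five-membered ring, and two substituents sit on that ring. C5 bears a furan ring, joined through a furan carbon next to the furan oxygen; the other carbon next to that oxygen carries a phenyl ring with a methoxy group meta to the link. C9 bears an exocyclic carbonyl oxygen. The step drawn here, read from left to right, is a loss of carbon dioxide from a 1,3,4-oxathiazol-2-one to a nitrile sulfide.

In the reactant `COc1cccc(-c2ccc(-[c:5]3[n:7][s:4][c:9](=O)[o:2]3)o2)c1`, the ring runs from C5 to N7, on to S4 and C9, then through O2 back to C5. S4 thus stands between N7 and C9, and O2 between C9 and C5. Neither C5 nor C9 carries a hydrogen, and N7, S4 and O2 carry no substituent. The furan and the methoxyphenyl ring are drawn unchanged on both sides of the arrow, and the nitrogen-sulfur link of the ring is drawn on both sides as well.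

Two bonds break, C5-O2 and S4-C9. These two ring bonds share no atom, so the ring comes apart into two molecules. One is carbon dioxide, `O=[C:9]=[O:2]`, made up of C9, O2 and the former carbonyl oxygen, and in it C9-O2 rises to a double bond. The other is `COc1cccc(-c2ccc([C:5]#[N+:7][S-:4])o2)c1`, in which C5 bears the furan ring and a triple bond to N7, N7 has a formal positive charge, and S4, bound to N7 alone, has a formal negative charge.

Both barriers are electronic energies in the gas phase, counted from the reactant at its lowest located minimum, on geometries from B3LYP-D3(BJ)/def2-SVP. 34.9 kcal/mol at B3LYP-D3(BJ)/def2-SVP, 42.7 kcal/mol at ωB97M-V/def2-TZVP: this step's barrier moves by +7.8 kcal/mol between the two. The class's own record, 97 steps computed alike: a median move of +7.5 kcal/mol, eight of ten from +6.5 kcal/mol to +8.0 kcal/mol: this step lies inside that span. For a next step of this class computed alike: add the class's median to the barrier at B3LYP-D3(BJ)/def2-SVP and allow for 1.0 kcal/mol: so near the sum came to the barrier at ωB97M-V/def2-TZVP in eight of ten or more of these steps. Held against this step: the sum, 42.4 kcal/mol, lies 0.3 kcal/mol from the barrier at ωB97M-V/def2-TZVP, 42.7 kcal/mol: inside the allowance.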